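`N#Cc1ccc([N:8]=[N+:2]=[N-:6])cc1.C[CH:5]=[CH2:3]>>C[C@H:5]1[N:6]=[N:2][N:8](c2ccc(C#N)cc2)[CH2:3]1`

`N#Cc1ccc([N:8]=[N+:2]=[N-:6])cc1.CO[CH:5]=[CH2:3]>>CO[C@@H:5]1[N:6]=[N:2][N:8](c2ccc(C#N)cc2)[CH2:3]1`

One class holds both reactions shown: taken from left to right as drawn, either one is a 1,3-dipolar cycloaddition of an azide to an alkene.

The single change between the two structures lies on C5: the methyl member has a methyl group on that carbon, and the methoxy member has a methoxy group, bound to C5 through its oxygen. On the left-hand side of each reaction stand two separate molecules. One is an aryl azide, a benzene ring with the cyano group opposite the azide chain; that chain runs N8, N2, N6 and is attached to the ring at N8, with a formal positive charge on N2 and a formal negative charge on N6. The other is an alkene with the double bond C3-C5 and a methylene end at C3: propene in the methyl member, methyl vinyl ether in the methoxy member. On the right-hand side stands one molecule, built on a five-membered ring that runs N8, N2, N6, C5, C3 and closes back to N8. Two bonds are new there: N8-C3 and N6-C5. C3-C5 drops to a single bond, and N8-N2 drops to a single bond. No pair of atoms bonded in the reactants is parted in the product, and N2 and N6 carry no formal charge. The changed group sits directly on an atom whose bonds change. In the reactants it stands on the alkene carbon C5; in the product it stands on the ring carbon C5, which is bonded to N6 and C3.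

A difference of 1.0 kcal/mol or less is too close to call; above that, the lower reaction energy is the more negative or less positive one; neither the kind of energy nor the medium changes: each number is an electronic reaction energy in the gas phase; for both members the reaction energy is taken between the separate, relaxed molecules of the two sides, right-hand side less left-hand side; the structures of reactants and products were optimised once, at B3LYP-D3(BJ)/def2-SVP, and both levels use them. For the reaction energy at B3LYP-D3(BJ)/def2-SVP the calculation returns -30.4 kcal/mol for the methyl member and -27.0 kcal/mol for the methoxy member; the difference comes to 3.4 kcal/mol, and the lower value belongs to the methyl member. At ωB97M-V/def2-TZVP the reaction energy of the methyl member is -32.8 kcal/mol and that of the methoxy member -30.1 kcal/mol, so that the methyl member lies 2.7 kcal/mol lower. The difference, the methoxy member's reaction energy less the methyl member's, is itself a reaction energy: that of a formal exchange, the methoxy member's reaction run forwards and the methyl member's run backwards. The step from B3LYP-D3(BJ)/def2-SVP to ωB97M-V/def2-TZVP changes the reaction energy of the methyl member by -2.4 kcal/mol and that of the methoxy member by -3.1 kcal/mol; that takes the difference from +3.4 kcal/mol to +2.7 kcal/mol: a change of 0.7 kcal/mol. For 490 pairs from 505 reactions of the class, by size, reaction energies shift by 2.9 kcal/mol in the median and differences change by 0.4 kcal/mol; eight in ten differences change by no more than 0.9 kcal/mol; a lower member is named at B3LYP-D3(BJ)/def2-SVP in 350 pairs; at ωB97M-V/def2-TZVP that member stays lower in 297, gives way in 3, and the call is too close in 50; this pair is part of that count. Looking ahead to the next pair of this class, carry the difference at B3LYP-D3(BJ)/def2-SVP over unchanged; eight times out of ten the difference at ωB97M-V/def2-TZVP lies within 0.9 kcal/mol of that; the ranking is kept in 297 of 350 ranked pairs; single reaction energies are shifted at least twice as much, 2.9 kcal/mol against 0.4 kcal/mol in the median; whether either level is right in itself, these counts do not say. Held against that rule, this pair's difference changes by 0.7 kcal/mol, within the rule's 0.9 kcal/mol; the ranking is the same both times: the methyl member lies lower at B3LYP-D3(BJ)/def2-SVP and at ωB97M-V/def2-TZVP.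

How often such an estimate holds was counted on some computed cases of the class; for further cases it may hold less often.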